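Let us start with what is on the board: `CC[C:6]#[N+:5][O-:8].Fc1ccc([CH:4]=[O:1])cc1>>CC[C:6]1=[N:5][O:8][C@@H:4](c2ccc(F)cc2)[O:1]1`. C6 carries an ethyl group, and its other neighbour is N5. O8 sits on N5, and as drawn on the left N5 bears a formal positive charge and O8 a formal negative one. In the other reactant, C4 carries one hydrogen and a para-fluorophenyl ring, and O1 is doubly bonded to it. Partner A is `CC[C:6]#[N+:5][O-:8]`, which bears N5, C6 and O8, and partner B is `[O:1]=[CH:4]c1ccc(F)cc1`, which bears O1 and C4. The step drawn here, read from left to right, is a 1,3-dipolar cycloaddition of a nitrile oxide to a carbonyl group.

Now we read the changes off the drawing. Two bonds form, C6-O1 and O8-C4, and they close a five-membered ring of C6, N5, O8, C4 and O1. O1-C4 drops to a single bond. C6-N5 is drawn triple on the left and double on the right. C4 has three neighbours on the left and four on the right, and the formal charges are gone from the product.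

That leaves us several open questions. How long are the new bonds at the saddle point? Which of them has come further? Where does that point lie between the two ends? Which partner gives electrons, and what does it cost to bend each one into shape?

We begin with the geometry, where the saddle point shows lengths of 1.93 Å for C6-O1 and 2.13 Å for O8-C4 at the transition state. Before we compare the bonds, we fix our terms: by bond order is meant the Wiberg bond order in the IAO basis, by charge the IAO charge, at B3LYP-D3(BJ)/def2-SVP. The optimised structure has a C6-O1 bond order of 0.34 at the transition state and an O8-C4 bond order of 0.30. At the transition state, C6-O1 and O8-C4 are about equally far along. On average the two forming bonds stand at 32% of their change in bond order at the transition state, and the transition state is early. The path has a single stage.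

What has happened to the bonds already present in the drawing? The same structure has a C6-N5 bond order of 2.12 at the transition state, an O1-C4 bond order of 1.50 and an N5-O8 bond order of 1.31.

Next we follow the electrons. Partner A has given up 0.08 e of charge at the transition state, and partner B has taken up 0.08 e of charge at the transition state.

Now we turn to the energies. What follows is electronic energy with zero-point energy at ωB97M-V/def2-TZVP on geometries from B3LYP-D3(BJ)/def2-SVP in the gas phase, with each barrier counted from the separated molecules, wherever nothing else is named. On the frontier orbitals, the gap from the HOMO of partner A to the LUMO of partner B at B3LYP-D3(BJ)/def2-SVP, 4.8 eV, is smaller than the gap from the HOMO of partner B to the LUMO of partner A at B3LYP-D3(BJ)/def2-SVP, 7.8 eV. What is the price of bending the two molecules? The electronic distortion energy of partner B at B3LYP-D3(BJ)/def2-SVP in the gas phase, 4.6 kcal/mol, is smaller than that of partner A, 26.2 kcal/mol. Once bent, the two meet with an electronic interaction energy of -21.8 kcal/mol between the two distorted partners at the transition state at B3LYP-D3(BJ)/def2-SVP in the gas phase.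

How high is the pass? The calculation gives an 11.8 kcal/mol barrier at ωB97M-V/def2-TZVP//B3LYP-D3(BJ)/def2-SVP in the gas phase, in electronic energy with zero-point energy, above the separated molecules.

And where does the step end? The two sides of the arrow stand apart by a -34.2 kcal/mol reaction energy at ωB97M-V/def2-TZVP//B3LYP-D3(BJ)/def2-SVP in the gas phase, in electronic energy with zero-point energy, between the separate, relaxed molecules of the two sides.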